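Which bonds have to be made and broken in `C[S@@:7](=[O:2])[C:8]1(C=O)CCCCC[CH2:5]1>>C[S:7][OH:2].O=C[C:8]1=[CH:5]CCCCC1`, and what becomes of H5-O2, H5-C5 and C8-S7?

The step drawn here, read from left to right, is a sulfoxide syn elimination.

H5-O2 is a new bond on the product side, while H5-C5 breaks and C8-S7 breaks. H5 passes from C5 to O2. C5-C8 rises to a double bond. Now for the molecules on each side. The reactant is a seven-membered carbon ring with two substituents on one ring carbon: a formyl group and a methylsulfinyl group. That ring carbon is C8, bonded to S7, to the formyl carbon, to C5 and to a ring methylene carbon. C5 is itself a ring methylene carbon, with H5 as one of its two hydrogens. S7 carries a methyl group and O2, and it is a stereocentre as drawn. The sulfur-oxygen bond is drawn double in the reactant and single in the product. The product side holds two separate molecules. One is methanesulfenic acid, in which S7 bears the methyl group and O2, and O2 bears the former H5. The other is a cycloheptene with its double bond between C5 and C8, the formyl group on C8, and one hydrogen on C5.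

Reaction energies are differences between the separate, relaxed molecules of the two sides; the two levels differ in how the energy is computed, not in the structures: the geometries are those of B3LYP-D3(BJ)/def2-SVP; electronic energies in the gas phase are used throughout. This step's reaction energy reads 4.3 kcal/mol at B3LYP-D3(BJ)/def2-SVP and 8.8 kcal/mol at B3LYP-D3(BJ)/def2-TZVP: a shift of +4.5 kcal/mol. Within the class, over 121 counted steps, the median shift is +4.7 kcal/mol, with eight of ten between +2.9 kcal/mol and +6.1 kcal/mol; this step, not one of those counted, lies inside that span. For a further step in this class, the estimate of the reaction energy at B3LYP-D3(BJ)/def2-TZVP is the value at B3LYP-D3(BJ)/def2-SVP plus 4.7 kcal/mol, usually to within 1.8 kcal/mol, as far as that span reaches from the median; it is the shift's spread that the margin measures: how near either level comes to the true value is another matter. Applied to this step, the rule turns 4.3 kcal/mol into 9.0 kcal/mol (plus 4.7 kcal/mol), against 8.8 kcal/mol at B3LYP-D3(BJ)/def2-TZVP; the difference, 0.2 kcal/mol, is inside the margin; if the 4.7 kcal/mol is left out, the gap comes to 4.5 kcal/mol.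

How often such an estimate holds was counted on some computed cases of the class; for further cases it may hold less often.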